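A: On seeing `O[C@H]1CN2C[C@@H]12` and the two products `[H][H]` and `O=CCN1C=C1`, the forecaster thought of an elimination of dihydrogen joined to a ring opening. Here is the labelled reaction: `C1N2[CH2:8][C@H:3]2[C@H:9]1[OH:6]>>[H][H].C(N1[CH:8]=[CH:3]1)[CH:9]=[O:6]`.

B: Let me read the bonds off the drawing. The hydroxyl hydrogen H6 sits on O6, and H8 sits on C8 of the three-membered ring. H6-H8 forms. C8-H8 breaks, O6-H6 breaks, and C9-C3 breaks, which opens the four-membered ring.

A: Yes. In the drawn product C9 is an aldehyde carbon, now doubly bonded to O6, and C8 and C3 share a double bond inside the three-membered ring that holds the nitrogen. The reacting atoms H6, O6, C9, C3, C8 and H8 make a ring of six.

B: What did the forecaster make of the cost?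

A: The forecaster reasoned that two bonds to hydrogen would have to give way at once. It expected the two hydrogens to need a close approach, one protic on oxygen and one hydridic on carbon. The forecaster judged that opening the bicycle would help somewhat. It also expected the unsaturated three-membered ring of the product to be costly, so the barrier should be pushed up.

B: And the place of the saddle point on the way?

A: The forecaster argued that a step with this much reorganisation should have a transition state resembling the products. It therefore expected the new bond between the hydrogens to be close to its final length but still slightly stretched. The bond from C8 to H8 should, in the forecaster's view, be well stretched.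

B: Then the geometry. Where do these bonds start?

A: The calculation gives a C8-H8 distance of 1.10 Å at the reactant end of the path and an O6-H6 distance of 0.97 Å, with a C9-C3 distance of 1.53 Å.

B: And at the saddle point?

A: There the calculation finds H6-H8 at 0.88 Å and C8-H8 at 1.66 Å and C9-C3 at 2.19 Å and O6-H6 at 1.50 Å at the transition state. For reference, the finished molecule shows an H6-H8 distance of 0.76 Å at the product end of the path.

B: Lengths of unlike bonds are awkward to set side by side. What do the bond orders say?

A: A word on terms: by bond order is meant the Wiberg bond order in the IAO basis, by charge the IAO charge. On that scale the calculation gives an H6-H8 bond order of 0.62 at the transition state and a C8-H8 bond order of 0.26. As progress, the four forming and breaking bonds have made 69% of their change in bond order on average.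

B: Do the two bonds to hydrogen part company along the way?

A: By the calculation, along the path O6-H6 and C8-H8 change together, and along the path the bonds change in one stage.

B: What moves in the imaginary mode?

A: The saddle point has a single imaginary frequency of 1004i cm-1. Within it, C8-H8 makes up 41% of the stretching of the four forming and breaking bonds in the imaginary mode, and O6-H6 makes up 39% of the stretching of the four forming and breaking bonds in the imaginary mode.

B: Does the protic and hydridic picture have charges to look at?

A: For H8 the calculation gives 0.11 e on H8 at the reactant end of the path and -0.05 e on H8 at the transition state. For H6 it gives 0.33 e on H6 at the reactant end of the path and 0.13 e on H6 at the transition state.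

B: Now the energy. How is it counted?

A: The convention: what follows is electronic energy at B3LYP-D3(BJ)/def2-SVP in the gas phase wherever nothing else is named, with each barrier counted from the minimum at the reactant end of the path. The calculation gives a barrier of 93.5 kcal/mol in electronic energy above the minimum at the reactant end of the path at B3LYP-D3(BJ)/def2-SVP in the gas phase. The two ends of the path are separated by a reaction energy of 65.5 kcal/mol in electronic energy between the minima at the two ends of the path at B3LYP-D3(BJ)/def2-SVP in the gas phase.

B: Take the guesses one at a time. The height?

A: On the height, the blind forecast of 78.0 kcal/mol for the barrier in electronic energy above the minimum at the reactant end of the path at B3LYP-D3(BJ)/def2-SVP in the gas phase came out 15.5 kcal/mol too low.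

B: The place of the transition state?

A: On that point, the blind forecast that the transition state would be late holds: this is a late transition state.

B: The two distances?

A: For the new bond, the blind forecast of 0.95 Å for H6-H8 at the transition state came out 0.07 Å too long, which counts as a hit. For the bond from carbon to hydrogen, the forecast of 1.45 Å for C8-H8 came out 0.21 Å too short. B3LYP-D3(BJ)/def2-SVP puts this step's barrier too low: on the same geometries ωB97M-V/def2-TZVP gives 103.1 kcal/mol.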